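`CNC(=O)/[CH:9]=[CH:7]/[CH:8]=[CH:1]/COC[CH:6]=[CH2:3]`

Notes on this one, starting from the drawing. C9 carries the amide group, whose nitrogen has a methyl on it. C9 shares a double bond with C7, C8 shares a double bond with C1, and a single bond joins C7 to C8. C1 carries a methylene, then comes the ether oxygen, then a second methylene, and that chain ends at C6. C6 shares a double bond with C3, the terminal carbon, and neither of those two carries any other group.

`CNC(=O)/[CH:9]=[CH:7]/[CH:8]=[CH:1]/COC[CH:6]=[CH2:3]>>CNC(=O)[C@@H:9]1[CH2:3][C@H:6]2COC[C@@H:1]2[CH:8]=[CH:7]1`

The step drawn here, read from left to right, is an intramolecular Diels-Alder reaction.

Reading across the arrow: C1-C6 forms and C9-C3 forms. C1-C8 drops to a single bond, C7-C9 drops to a single bond, C6-C3 drops to a single bond, and C8-C7 rises to a double bond. The drawn product has a five-membered ring holding the ether oxygen, fused to a six-membered all-carbon ring. The path followed here has a trans ring fusion at the saddle point.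

From the structures alone, the forecaster reasoned that the amide would draw electron density out of the diene and that the unactivated allyl double bond would give only a weak electronic push. It expected the tether to carry the reaction and a trans fusion through so short a link to add to the barrier. The forecaster reasoned that C1-C6 should run ahead of C9-C3 because the tether would hold C1 and C6 close and C6 would be the more nucleophilic end of its double bond, though this second premise is probably mistaken, as that end is normally the terminal carbon, C3. It thought both bonds should still form in a single concerted event with no intermediate. The forecaster judged that a strongly exothermic step should have a central transition state, neither early nor late.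

Now the path. Convention for these notes: unless something else is named, an energy here is an electronic energy at B3LYP-D3(BJ)/def2-SVP in the gas phase and a barrier is counted from the minimum at the reactant end of the path. For the bonds, by bond order is meant the Wiberg bond order in the IAO basis.

C1-C6 and C9-C3 are the two to watch: the point at 25% of the stretch of the path in which the bonds change has an electronic energy at B3LYP-D3(BJ)/def2-SVP in the gas phase of 12.6 kcal/mol above the minimum at the reactant end of the path, with 2.42 Å for C1-C6 (bond order 0.13), 2.59 Å for C9-C3 (0.11).

Where does the transition state lie? The transition state is reached at 48% of the stretch of the path in which the bonds change. The blind forecast that the transition state would be central does not hold: early or late is judged here by the bond orders: on average the two forming bonds have come 36% of their way at the transition state (early under 40%, late over 60%), which makes it early; the place on the way, in per cent of the stretch, is a second measure.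

How high is the barrier? The calculation gives a barrier that comes to 21.2 kcal/mol in electronic energy above the minimum at the reactant end of the path at ωB97M-V/def2-TZVP//B3LYP-D3(BJ)/def2-SVP in the gas phase. The path's own figure is a barrier that comes to 16.8 kcal/mol in electronic energy above the minimum at the reactant end of the path at B3LYP-D3(BJ)/def2-SVP in the gas phase. The blind forecast of 24.0 kcal/mol for the barrier in electronic energy above the minimum at the reactant end of the path at B3LYP-D3(BJ)/def2-SVP in the gas phase was 7.2 kcal/mol too high.

Do C1-C6 and C9-C3 change together or one after the other? The blind forecast that C1-C6 would change before C9-C3 along the path stays open: the calculation does not settle it. C1-C6 is half changed at 55% of the stretch of the path in which the bonds change, and C9-C3 is half changed at 57% of that stretch.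

On the number of stages: the blind forecast that the path would run in one stage holds: the path has a single stage.

Check C1-C6 and C9-C3 again: the point at 96% of the stretch of the path in which the bonds change has an electronic energy at B3LYP-D3(BJ)/def2-SVP in the gas phase of 20.3 kcal/mol below the minimum at the reactant end of the path, with 1.60 Å for C1-C6 (bond order 0.93), 1.75 Å for C9-C3 (0.91).

The path goes on beyond the point at 96% of that stretch: the energy there is still 13.9 kcal/mol above the minimum at the product end of the path. For the step as a whole, the calculation has a reaction energy that comes to -34.2 kcal/mol in electronic energy between the minima at the two ends of the path at B3LYP-D3(BJ)/def2-SVP in the gas phase.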